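How high is the barrier for trading one carbon-oxygen bond for one carbon-carbon bond in this molecule? The step as drawn, with labels on the reacting atoms, is `C1N(CCC(c2ccc(Cl)cc2)=C1)C/[CH:2]=[C:9](\[O:3][CH2:7][CH:4]=[CH2:5])c1cc(c(Cl)cc1)Cl>>N1(CC=C(c2ccc(Cl)cc2)CC1)C[C@H:2]([C:9](c1cc(Cl)c(Cl)cc1)=[O:3])[CH2:5][CH:4]=[CH2:7]`.

Which bonds have to change? The drawing shows the Claisen rearrangement of an allyl enol ether. C5-C2 forms and C7-O3 breaks: the allyl unit loses its link to oxygen at C7 and gains a link to carbon at C5. The bonds between these atoms change as well. C9-C2 becomes single and O3-C9 becomes double, so the enol ether unit becomes a ketone. C5-C4 becomes a single bond and C4-C7 becomes double, so the allyl group in the product hangs from C2 through C5, and its double bond joins C4 and C7.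

What sits on the reacting atoms? C9 carries a dichlorophenyl ring. C2 carries one hydrogen and a methylene group, and that methylene group is bound to the nitrogen of a six-membered ring with one double bond and a chlorophenyl group. In the reactant, C7 is a methylene group between O3 and C4, and C5 is the methylene end of the double bond. In the product, C2 bears four different groups and is drawn as a stereocentre.

How long are the two reacting bonds at the transition state? For the breaking bond, the optimised structures have C7-O3 at 1.44 Å at the path's reactant end and C7-O3 at 1.84 Å in the transition state. For the forming bond, the calculation returns C5-C2 of length 2.21 Å at the saddle point and C5-C2 at 1.55 Å in the path's last minimum.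

How much bonding do these atoms share there? Here Wiberg bond orders stem from GFN2-xTB. The saddle point shows a C5-C2 bond order of 0.32 at the saddle and a C7-O3 bond order of 0.51. Among C7, C4 and C5 it has a C4-C7 bond order of 1.33 and a C5-C4 bond order of 1.56. Among O3, C9 and C2 the computed structure has an O3-C9 bond order of 1.31 and a C9-C2 bond order of 1.43.

Now the question from the opening line. The energies and coordinates rest on OrbMol v2 (a neural network potential). For the energies, numbers mean gas-phase electronic energy, measured from the path's first minimum, save where noted. The calculation gives this rearrangement a 25.0 kcal/mol barrier. The path was followed from a single initial conformer.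

How do the two sides of the step compare? The computed balance is a reaction energy of -23.6 kcal/mol, from the first minimum to the last. The potential was fitted to ωB97M-V with def2-TZVPD. To agree with DFT on steps of this kind, the energy of the saddle point was lowered by three tenths of a kcal/mol.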